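`COC[N:8]=[N+:7]=[N-:3].CC[C:1](C)=[CH2:9]`

Two bonds have to be made here, N8-C9 and N3-C1, and no bond is broken outright. The azide is `COC[N:8]=[N+:7]=[N-:3]`: N8 is the nitrogen that carries the methoxymethyl group, N7 is the central nitrogen with the formal positive charge, and N3 is the terminal nitrogen with the formal negative charge. The alkene is `CC[C:1](C)=[CH2:9]`: C9 is the methylene end, and C1 is the carbon that holds both a methyl and an ethyl group. In the product `CC[C@:1]1(C)[N:3]=[N:7][N:8](COC)[CH2:9]1` these atoms are joined into a ring of five, N8, N7, N3, C1 and C9. The substituted nitrogen N8 is attached to the methylene carbon C9, and the terminal nitrogen N3 to the carbon C1, which then has four different neighbours. As drawn, C9-C1 drops to a single bond, and so does N8-N7. The formal charges of the azide are gone in the ring.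

That leaves the questions a chemist wants answered. Does the ring close in one go, or is there a stop on the way? Where on the path does the transition state lie? How high is the barrier? And how do the two new bonds stand at each point along the way?

Some conventions are needed for this walk along the path. For the bonds, the charges are IAO charges and the bond orders are of Wiberg's kind, in the IAO basis. For the energies, barriers are counted from the complex of the two partners; unless something else is named they are given in electronic energy, in the gas phase, at B3LYP-D3(BJ)/def2-SVP.

The place to begin is the reactant end, with an eye on the two gaps that have to close, nitrogen to carbon on either side of the ring. 1% into the stretch of the path in which the bonds change, the electronic energy at B3LYP-D3(BJ)/def2-SVP in the gas phase stands at 10.5 kcal/mol above the complex of the two partners; N8-C9 is 2.53 Å long (bond order 0.06), N3-C1 is 2.63 Å long (0.05).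

What is the overall shape of the path from here on? In the calculation, the path has a single stage.

Next comes the top of the profile, where the reacting atoms form a ring of five atoms. As for its place, the transition state lies at 43% of the stretch of the path in which the bonds change, and judged by how far the bond changes have come, the transition state is early. The energy profile itself shows a barrier of 19.6 kcal/mol in electronic energy above the complex of the two partners at B3LYP-D3(BJ)/def2-SVP in the gas phase. A single-point energy on the same geometries returns a barrier of 24.8 kcal/mol in electronic energy above the complex of the two partners at ωB97M-V/def2-TZVP//B3LYP-D3(BJ)/def2-SVP in the gas phase.

When does each new bond reach its midpoint? On one side of the ring, N8-C9 reaches half of its change at 56% of the stretch of the path in which the bonds change; on the other side, N3-C1 reaches half of its change at 54% of that stretch.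

Beyond the midpoints, the things to look at are again the two nitrogen-carbon distances, their bond orders, and the energy. 75% into the stretch of the path in which the bonds change, the electronic energy at B3LYP-D3(BJ)/def2-SVP in the gas phase stands at 7.1 kcal/mol above the complex of the two partners; N8-C9 is 1.83 Å long (bond order 0.73), N3-C1 is 1.81 Å long (0.73).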